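The question is which bonds change in the reaction below and how its barrier is to be read, for this reaction and for a further one of its class.

As drawn, `C=CC[N:2]=[N+:8]=[N-:9].FC(F)(F)[C:7]#[CH:6]>>C=CC[n:2]1[n:8][n:9][cH:6][c:7]1C(F)(F)F` has an allyl group on N2, the substituted end of the azide, and a trifluoromethyl group on C7, one end of the alkyne; C6, the other end of the alkyne, bears one hydrogen. The step drawn here, read from left to right, is a 1,3-dipolar cycloaddition of an azide to an alkyne.

The azide `C=CC[N:2]=[N+:8]=[N-:9]` is a chain of three nitrogen atoms, N2, N8 and N9, with N2 bonded to the methylene carbon of the allyl group. N8, in the middle of the chain, carries the formal positive charge, and N9, at its free end, carries the formal negative charge. The allyl group also holds a terminal carbon-carbon double bond, and that bond is drawn the same on both sides of the arrow. The alkyne `[CH:6]#[C:7]C(F)(F)F` has a triple bond between C7 and C6, and C7 is attached to the carbon with the three fluorine atoms.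

The labels pair N2 with C7 and N9 with C6. Two bonds form, N2-C7 and N9-C6, and they tie the two ends of the azide chain to the two alkyne carbons. No bond breaks as drawn. N8-N9 and C7-C6 remain bonds between the same atoms: N8-N9 is drawn double in the azide, C7-C6 is drawn triple in the alkyne, and both are bonds of the ring in the product.

The product `C=CC[n:2]1[n:8][n:9][cH:6][c:7]1C(F)(F)F` holds a new five-membered ring of three nitrogen and two carbon atoms and carries no formal charge; in that ring N2 bears the allyl group, C7 the trifluoromethyl group and C6 its hydrogen.

Counted from the separated molecules; in this class two molecules meet at the saddle point; all at B3LYP-D3(BJ)/def2-SVP, geometries and harmonic frequencies too, as ideal gases at 298.15 K and 1 atm each. The Gibbs free energy of activation is the electronic barrier plus the changes in zero-point energy and thermal enthalpy, plus the entropy term, which is minus the temperature times the change in entropy. The barrier goes from 8.5 kcal/mol in electronic energy to 21.3 kcal/mol in free energy: by +12.8 kcal/mol. By itself the entropy term is +12.5 kcal/mol: two molecules that moved freely are one unit at the saddle point, and that motion is now vibration. In the 132 reactions counted for this class the median correction is +12.4 kcal/mol, four in five from +11.5 kcal/mol to +14.1 kcal/mol; here it lies inside that range. Among these reactions a correction of +12.4 kcal/mol brought the electronic barrier to the one in free energy, within a margin of 1.7 kcal/mol, in at least four cases in five. This reaction's own sum, 20.9 kcal/mol, misses the computed 21.3 kcal/mol by 0.4 kcal/mol: inside the margin.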